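What does it cost to hand a methyl carbon from bromine to an oxygen of a nitro group? Let us put the step on the board: `c1c(ccc2c1nc(-c1sc([N+:1](=O)[O-:8])cc1)[nH]2)C(NNC(c1c([O-])cc2c(cccc2)c1)=O)=O.[CH3:9][Br:5]>>c1([nH]c2c(n1)cc(C(=O)NNC(=O)c1cc3ccccc3cc1[O-])cc2)-c1ccc(s1)[N+:1](=O)[O:8][CH3:9].[Br-:5]`. As drawn, the step is a halide displacement at carbon by an anion.

Now we look at what has to change. O8-C9 forms and C9-Br5 breaks, and the bromide stands as a separate ion on the right. O8 is one of the two oxygens on N1. N1 carries a formal plus, O8 carries a formal minus, and the nitro group sits on a thiophene ring, which in turn bears a benzimidazole. C9 carries three hydrogens and Br5, and nothing else. The substrate also has a formal minus on the oxygen of its naphthalene ring, and that oxygen stays untouched as drawn. N1-O8 is drawn as a single bond on both sides of the arrow, so the drawing alone tells us nothing about it.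

That leaves us three things to ask of the saddle point. How long are the two reacting bonds there? How far has each one changed? Which partner gives up electrons?

The optimised structure shows lengths of 1.78 Å for O8-C9 and 2.60 Å for C9-Br5 at the saddle point. Beside these we set C9-Br5 at 1.94 Å at the path's reactant end and O8-C9 at 1.48 Å at the path's product end. To talk about how far, we note that charges and Wiberg bond orders were computed with GFN2-xTB. We read a bond order of 0.56 for O8-C9 in the transition state and a bond order of 0.30 for C9-Br5. The neighbouring bond comes in with a bond order of 1.13 for N1-O8. On the third question, in the calculation the substrate has given up charge at the transition state, and the bromomethane has taken up charge at the transition state.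

Now we can return to the cost. For the energies, counting starts at the separated molecules, with gas-phase free energy (low modes treated after Grimme, 1 atm and 298 K), save where noted. OrbMol v2 (a neural network potential) supplied energies and coordinates. The calculation returns a barrier of 44.8 kcal/mol. Where does the step finish, then? For the step as a whole we have a reaction energy of 71.7 kcal/mol, between the separate, relaxed molecules of the two sides. The barrier is that of one starting conformer. The potential mimics ωB97M-V with def2-TZVPD.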